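Structures first: `C[C:9](C)=[N+:8]=[N-:3].C/[CH:2]=[CH:7]\C1OCCO1>>C[C:9]1(C)[N:8]=[N:3][C@@H:7](C2OCCO2)[C@H:2]1C`. The forecaster reasoned that the two methyl groups on C9 should make that carbon the nucleophilic end of the dipole. As drawn, from left to right, this step is a 1,3-dipolar cycloaddition of a diazo compound to an alkene. Partner A is `C[C:9](C)=[N+:8]=[N-:3]`, which bears N3, N8 and C9, and partner B is `C/[CH:2]=[CH:7]\C1OCCO1`, which bears C2 and C7.

I stay with the drawing for a moment. C9 carries two methyl groups. C2 bears a methyl group. C7 bears the dioxolane ring. Two bonds form, C9-C2 and N3-C7. C9-N8 drops to a single bond. C2-C7 drops to a single bond. The product holds a five-membered ring.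

Now I follow the forecaster to the end. It reasoned that C9-C2 should be the shorter of the two forming bonds at the transition state. N3-C7 was expected to stay longer. The forecaster judged the saturated acetal on C7 to be a weak polarizer of the alkene. It reasoned that an alkene with no conjugating acceptor should offer the dipole a weak orbital match. That weak match was expected to raise the barrier. The forecaster thought that the approach of C9 and its methyl groups to C2 would raise it further. The forecaster guessed a value for the barrier and a value for each of the two lengths. The forecaster assumed that the step would release energy. It pictured both new bonds as still long at the transition state. It concluded that the transition state would be central.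

I turn to the calculation now. The level is ωB97M-V/def2-TZVP//B3LYP-D3(BJ)/def2-SVP in the gas phase, the energies are given in electronic energy and a barrier is counted from the complex of the two partners, unless something else is named. One question at a time. What does the path look like? The path has a single stage. The saddle point has a single imaginary frequency of 438i cm-1. C9-C2 makes up 61% of the stretching of the two forming bonds in the imaginary mode, and N3-C7 makes up 39% of the stretching of the two forming bonds in the imaginary mode.

How high is the climb? With the saddle point and the minima on both sides kept as optimised at B3LYP-D3(BJ)/def2-SVP, the barrier in electronic energy above the complex of the two partners in the gas phase comes to 15.6 kcal/mol at B3LYP-D3(BJ)/def2-SVP, 16.0 kcal/mol at M06-2X/6-31G(d), 18.1 kcal/mol at ωB97X-D/def2-SVP, 20.0 kcal/mol at ωB97X-D/def2-TZVP and 17.2 kcal/mol at ωB97M-V/def2-TZVP. The blind forecast of 19.0 kcal/mol for the barrier in electronic energy above the complex of the two partners at ωB97M-V/def2-TZVP//B3LYP-D3(BJ)/def2-SVP in the gas phase proved 1.8 kcal/mol too high, which counts as a hit. And what does the whole step yield? The path ends with a -39.1 kcal/mol reaction energy at ωB97M-V/def2-TZVP//B3LYP-D3(BJ)/def2-SVP in the gas phase, in electronic energy, between the minima at the two ends of the path.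

Geometry next. I take the forming bonds one at a time. The saddle point has C9-C2 at 2.29 Å at the transition state. The forecast of 2.25 Å for C9-C2 proved 0.04 Å too short, which counts as a hit. Then the other bond. The same structure has N3-C7 at 2.28 Å. The forecast of 2.45 Å for N3-C7 proved 0.17 Å too long. For the finished ring I note C9-C2 at 1.56 Å at the product end of the path and N3-C7 at 1.49 Å.

Frontier orbitals come now. Partner A brings the HOMO of partner A at -5.4 eV at B3LYP-D3(BJ)/def2-SVP and the LUMO of partner A at -1.0 eV at B3LYP-D3(BJ)/def2-SVP. Partner B brings the HOMO of partner B at -6.9 eV at B3LYP-D3(BJ)/def2-SVP and the LUMO of partner B at 0.2 eV at B3LYP-D3(BJ)/def2-SVP. Across the two I get a gap of 5.6 eV from the HOMO of partner A to the LUMO of partner B at B3LYP-D3(BJ)/def2-SVP, and beside it a gap of 5.8 eV from the HOMO of partner B to the LUMO of partner A at B3LYP-D3(BJ)/def2-SVP.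

Before any charge I fix my terms. The charges are IAO charges and the bond orders are of Wiberg's kind, in the IAO basis, at B3LYP-D3(BJ)/def2-SVP. Where does the charge go? Partner A has given up 0.09 e of charge at the transition state, and partner B has taken up 0.09 e of charge at the transition state. I check two atoms of partner A. On C9 I find a charge of -0.06 e on C9 at the reactant end of the path and a charge of 0.04 e on C9 at the transition state. On N3 I find a charge of -0.21 e on N3 at the reactant end of the path and a charge of -0.12 e on N3 at the transition state.

My final question: how far have the forming bonds come? The transition state has C9-C2 with a bond order of 0.33 and N3-C7 with a bond order of 0.29. C9-C2 stands at 34% of its change in bond order, and N3-C7 stands at 29% of its change in bond order. On average the two forming bonds stand at 32% of their change in bond order. C9-C2 and N3-C7 are about equally far along at the transition state. The blind forecast that the transition state would be central does not hold: the transition state is early.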